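On the board we have `NC(=O)[C@H]1C[C@H:7]2[N:8]=[N:6][C@@H:1]1[CH:5]=[N:3]2`, and we begin with what sits around the reacting atoms. The molecule has three bridges of two atoms each between its two bridgeheads. The bridgeheads are C1 and C7. One bridge is the pair N6 and N8, joined by a double bond. Another is C5 and N3, also joined by a double bond, with C5 on C1 and N3 on C7. The third is a methylene group on C7 and, next to it, the ring carbon that carries the amide group and is bonded to C1. The full step on the board is `NC(=O)[C@H]1C[C@H:7]2[N:8]=[N:6][C@@H:1]1[CH:5]=[N:3]2>>NC(=O)[C@H]1C[CH:7]=[N:3][CH:5]=[CH:1]1.[N:6]#[N:8]`. The step drawn here, read from left to right, is a retro-Diels-Alder loss of dinitrogen from the bridged adduct of an azine and an alkene or allene. Reading the drawing, C1-N6 breaks and N8-C7 breaks. C1-C5 rises to a double bond, C7-N3 rises to a double bond and N3-C5 drops to a single bond, while N6 and N8 leave as dinitrogen, `N#N`, next to `NC(=O)[C@@H]1C=CN=CC1`.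

Let us take what a forecaster expected from these structures alone. The forecaster reasoned that the new triple bond would already help the transition state. It expected a barrier below the strength of an ordinary carbon-nitrogen bond. The forecaster reasoned that the lone pair of N3 could donate into C7 as N8-C7 lengthened, which is probably mistaken, since that imine lone pair lies in the plane of its bridge and is poorly aligned with the breaking bond. It expected N8-C7 to stretch ahead of C1-N6. The forecaster expected both bonds to cleave in one concerted stage through a single transition state. It reasoned that a strongly exothermic fragmentation should have an early transition state.

Now we walk along the path from the reactant end. Unless the sentence names something else, read every energy as electronic energy at B3LYP-D3(BJ)/def2-SVP in the gas phase and every barrier as measured from the minimum at the reactant end of the path. Bond orders are Wiberg bond orders in the IAO basis and charges are IAO charges. At C1-N6 and N8-C7 we find that the point at 2% of the stretch of the path in which the bonds change has an electronic energy at B3LYP-D3(BJ)/def2-SVP in the gas phase of 1.3 kcal/mol above the minimum at the reactant end of the path, with 1.59 Å for C1-N6 (bond order 0.86), 1.55 Å for N8-C7 (0.88).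

Where does the transition state lie? The transition state comes at 27% of the stretch of the path in which the bonds change. The blind forecast that the transition state would be early holds: judged by how far the bond changes have come at the transition state, 38% on average (under 40% early, over 60% late), the transition state is early; the per cent of the stretch says where it lies on the way, which is another measure.

How high is that saddle point? The calculation gives a barrier of 10.6 kcal/mol in electronic energy above the minimum at the reactant end of the path at ωB97M-V/def2-TZVP//B3LYP-D3(BJ)/def2-SVP in the gas phase. Beside it stands a barrier of 7.3 kcal/mol in electronic energy above the minimum at the reactant end of the path at B3LYP-D3(BJ)/def2-SVP in the gas phase. The blind forecast of 28.0 kcal/mol for the barrier in electronic energy above the minimum at the reactant end of the path at B3LYP-D3(BJ)/def2-SVP in the gas phase came out 20.7 kcal/mol too high.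

And do C1-N6 and N8-C7 change together or one after the other? C1-N6 reaches half of its change at 33% of the stretch of the path in which the bonds change, and N8-C7 reaches half of its change at 37% of that stretch. The blind forecast that N8-C7 would change before C1-N6 along the path stays open: the calculation does not settle it. As for the shape of the climb and descent, the forecast that the path would run in one stage holds: along the path the bonds change in one stage.

Back at C1-N6 and N8-C7, the point at 97% of the stretch of the path in which the bonds change has an electronic energy at B3LYP-D3(BJ)/def2-SVP in the gas phase of 22.2 kcal/mol below the minimum at the reactant end of the path, with 2.53 Å for C1-N6 (bond order 0.05), 2.46 Å for N8-C7 (0.05). At 97% of that stretch the path is not yet at its end: the energy there lies 12.1 kcal/mol above the minimum at the product end of the path. The step has a reaction energy of -34.3 kcal/mol in electronic energy between the minima at the two ends of the path at B3LYP-D3(BJ)/def2-SVP in the gas phase.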